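`C/[N+:1]([CH2-:4])=[CH:2]\C#N.FC(F)(F)[CH:7]=[CH2:6]`

I start with the drawing. The dipole `[CH2-:4]/[N+:1](C)=[CH:2]/C#N` has three atoms in a row: C4, N1 and C2. C4 is a bare methylene with a formal minus charge. N1 carries a methyl group and a formal plus charge. C2 carries a cyano group. Both members share that dipole.

The alkene has two carbons. C6 is a bare methylene. C7 carries the group that varies: trifluoromethyl in `[CH2:6]=[CH:7]C(F)(F)F`, methyl in `[CH2:6]=[CH:7]C`. Two bonds must form, C2-C7 and C4-C6, and C7-C6 and N1-C2 each drop to a single bond. The one change sits on C7, an atom that takes on a new bond, C2-C7.

What should that change do to the barrier? The forecaster reasoned that C4 would be the nucleophilic end of the dipole. It thought that C6 would be the carbon under attack. The forecaster judged that a methyl group would give such a dipole nothing. It reasoned that a trifluoromethyl group would pull the unoccupied orbital of the alkene down and make C6 more electrophilic. It expected the trifluoromethyl member to have the lower barrier, and it guessed a definite gap between the two.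

What follows is electronic energy at ωB97M-V/def2-TZVP on geometries from B3LYP-D3(BJ)/def2-SVP in the gas phase wherever nothing else is named, with each barrier counted from the separated molecules. The order of the two barriers: the blind forecast that the trifluoromethyl member would have the lower barrier holds: the barrier in electronic energy above the separated molecules at ωB97M-V/def2-TZVP//B3LYP-D3(BJ)/def2-SVP in the gas phase for the trifluoromethyl member, -1.8 kcal/mol, is lower than that for the methyl member, 2.5 kcal/mol. The blind forecast of 3.0 kcal/mol for the gap by which the trifluoromethyl member would lie below the other, both barriers taken in electronic energy above the separated molecules at ωB97M-V/def2-TZVP//B3LYP-D3(BJ)/def2-SVP in the gas phase, came out 1.3 kcal/mol too small, which counts as a hit. From one member to the other, the barrier in electronic energy above the separated molecules at ωB97M-V/def2-TZVP//B3LYP-D3(BJ)/def2-SVP in the gas phase of the trifluoromethyl member lies 4.3 kcal/mol below that of the methyl member.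

Now each transition state, one bond at a time. The group stands on C7. The bond to ask about now is C2-C7. In the computed structures, C2-C7 at the transition state of the methyl member, 2.49 Å, is shorter than that bond at the transition state of the trifluoromethyl member, 2.55 Å. C4 and C6 are the two methylene carbons of the drawing, and C4-C6 is the next bond I ask about. Here C4-C6 at the transition state of the methyl member, 2.34 Å, is shorter than that bond at the transition state of the trifluoromethyl member, 2.39 Å.

Next, each member by itself. For the methyl member, C4-C6 at the transition state of the methyl member, 2.34 Å, is shorter than C2-C7, 2.49 Å. For the trifluoromethyl member, C2-C7 at the transition state of the trifluoromethyl member, 2.55 Å, is longer than C4-C6, 2.39 Å.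

Lengths are one measure. Bond order is another. By bond order is meant the Wiberg bond order in the IAO basis, at B3LYP-D3(BJ)/def2-SVP. The mean share of their change in bond order that the two forming bonds have made at the transition state of the methyl member, 27%, is larger than that at the transition state of the trifluoromethyl member, 19%. As for the place along the path, the transition state is early in both members.

How evenly do the two bonds change? The methyl member has a synchronicity of 0.90 at the transition state of the methyl member. The trifluoromethyl member has a synchronicity of 0.85 at the transition state of the trifluoromethyl member.

Where does each step end? Both members end at a five-membered ring with one nitrogen. In the calculation, the reaction energy in electronic energy between the separate, relaxed molecules of the two sides at ωB97M-V/def2-TZVP//B3LYP-D3(BJ)/def2-SVP in the gas phase for the methyl member, -65.2 kcal/mol, is higher than that for the trifluoromethyl member, -66.8 kcal/mol.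

Does the C2-C7 distance at the transition state go along with the barrier here?

In this pair the lower barrier in electronic energy above the separated molecules at ωB97M-V/def2-TZVP//B3LYP-D3(BJ)/def2-SVP in the gas phase goes with the longer C2-C7 distance at the transition state.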